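Student: When this diazo compound meets this thiocarbonyl partner, which bonds change, in what order, and how high is the barrier on the way?

Tutor: Let us start from the drawing. Here is the reaction as drawn, with labels on the reacting atoms: `CC(=O)[CH:3]=[N+:5]=[N-:7].[CH2:1]=[S:9]>>CC(=O)[C@@H:3]1[N:5]=[N:7][CH2:1][S:9]1`. Take the left partner, `CC(=O)[CH:3]=[N+:5]=[N-:7]`. C3 carries one hydrogen and a carbonyl group, and that carbonyl group ends in a methyl group. C3 is doubly bonded to N5, which bears the formal plus charge, and N5 is doubly bonded to the end atom N7, which bears the formal minus charge. The other partner, `[CH2:1]=[S:9]`, is a methylene end, C1, doubly bonded to S9; C1 carries two hydrogens. Now the right side, `CC(=O)[C@@H:3]1[N:5]=[N:7][CH2:1][S:9]1`. This molecule has a ring of five atoms, running C3, N5, N7, C1, S9 and back to C3. The carbonyl group stays on C3, which keeps its hydrogen. So two new bonds have to form: C3-S9 and N7-C1. C3-N5 drops to a single bond. S9-C1 drops to a single bond. N5-N7 is drawn double on both sides. As drawn, from left to right, this step is a 1,3-dipolar cycloaddition of a diazo compound to a thiocarbonyl group.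

Two conventions come in here, and we need them both for the walk along the path. Unless something else is named, an energy here is an electronic energy at B3LYP-D3(BJ)/def2-SVP in the gas phase, and a barrier is counted from the complex of the two partners. Also, by bond order is meant the Wiberg bond order in the IAO basis, by charge the IAO charge.

Follow the reaction from the reactant end now, and keep your eye on the atom pairs C3 and S9, N7 and C1: 49% into the stretch of the path in which the bonds change, the electronic energy at B3LYP-D3(BJ)/def2-SVP in the gas phase stands at 8.7 kcal/mol above the complex of the two partners; C3-S9 is 2.50 Å long (bond order 0.27), N7-C1 is 2.22 Å long (0.30). Where does the transition state lie? The transition state lies at 54% of the stretch of the path in which the bonds change. How high is it? The calculation gives a barrier in electronic energy above the complex of the two partners at B3LYP-D3(BJ)/def2-SVP in the gas phase that comes to 9.0 kcal/mol. Beside it stands a barrier in electronic energy above the complex of the two partners at ωB97M-V/def2-TZVP//B3LYP-D3(BJ)/def2-SVP in the gas phase that comes to 10.2 kcal/mol. How far have the bond changes come at that saddle point? Judged by how far the bond changes have come at the transition state, 36% on average (under 40% early, over 60% late), the transition state is early; the per cent of the stretch says where it lies on the way, which is another measure.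

Do C3-S9 and N7-C1 change together, or one after the other? Along the path N7-C1 and C3-S9 change together. Along the path the bonds change in one stage. At what point of the stretch does each new bond reach half of its change? C3-S9 reaches half of its change at 64% of the stretch of the path in which the bonds change, and N7-C1 reaches half of its change at 62% of that stretch.

Go on along the path and look at the same atom pairs once more: 99% into the stretch of the path in which the bonds change, the electronic energy at B3LYP-D3(BJ)/def2-SVP in the gas phase stands at 14.9 kcal/mol below the complex of the two partners; C3-S9 is 2.00 Å long (bond order 0.87), N7-C1 is 1.51 Å long (0.98). At 99% of that stretch the path is not yet at its end: the energy there lies 3.6 kcal/mol above the minimum at the product end of the path. The step has a reaction energy of -18.5 kcal/mol in electronic energy between the minima at the two ends of the path at B3LYP-D3(BJ)/def2-SVP in the gas phase. On the same geometries the more reliable ωB97M-V/def2-TZVP gives this step a reaction energy of -26.1 kcal/mol.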